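`COC(=O)[N:5]=[N+:2]=[N-:3].CC(C)[C:7]#[C:8]C`

The ring to keep in view has five atoms: N5, N2 and N3 from the azide, C7 and C8 from the triple bond. The step as drawn: `COC(=O)[N:5]=[N+:2]=[N-:3].CC(C)[C:7]#[C:8]C>>COC(=O)[n:5]1[n:2][n:3][c:7](C(C)C)[c:8]1C`. The step drawn here, read from left to right, is a 1,3-dipolar cycloaddition of an azide to an alkyne.

Reading the left side: the chain N5, N2, N3 carries a formal plus on N2 and a formal minus on N3, and N5 holds the ester group through its carbonyl carbon. In the other partner, C7 and C8 share the triple bond; C7 bears the isopropyl group and C8 a methyl group. Keep the labels straight for the next pass through these notes: N3 is the end nitrogen with the formal minus, N5 the one holding the ester group.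

On the right side the same five atoms stand in one ring of three nitrogens and two carbons, with the ester group still on N5. Two bonds form, N5-C8 and N3-C7, so the methyl-bearing carbon sits next to the ester-bearing nitrogen, and the isopropyl-bearing carbon next to N3. Both new bonds run between the two partners, one at each end of the nitrogen chain and one at each carbon of the triple bond. The middle nitrogen, N2, takes part in neither. N5-N2, N2-N3 and C8-C7 stand on both sides of the arrow, drawn differently on the right.

Two things to pin down for later: the height of the saddle point and its place along the stretch in which the bonds change.

Conventions: unless something else is named, barriers are counted from the complex of the two partners and given in electronic energy, in the gas phase, at B3LYP-D3(BJ)/def2-SVP. For the bonds, bond orders are Wiberg bond orders in the IAO basis and charges are IAO charges.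

Starting from the reactant end, look at N5-C8 and N3-C7. 25% of the way along the stretch of the path in which the bonds change, the electronic energy at B3LYP-D3(BJ)/def2-SVP in the gas phase lies 21.9 kcal/mol above the complex of the two partners; N5-C8 measures 2.33 Å (bond order 0.19), N3-C7 measures 2.18 Å (0.27).

How high is the saddle point? The climb comes out as a barrier of 22.0 kcal/mol above the complex of the two partners, in electronic energy at B3LYP-D3(BJ)/def2-SVP in the gas phase. Beside that stands a barrier of 25.8 kcal/mol above the complex of the two partners, in electronic energy at ωB97M-V/def2-TZVP//B3LYP-D3(BJ)/def2-SVP in the gas phase.

Where does the transition state lie on the stretch? 29% of the stretch of the path in which the bonds change lies before the transition state. Counted in bonds, early or late is judged here by the bond orders: on average the two forming bonds have come 21% of their way at the transition state (early under 40%, late over 60%), which makes it early; the place on the way, in per cent of the stretch, is a second measure. The path has a single stage.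

Now over the saddle point, with N5-C8 and N3-C7 once again in view. 98% of the way along the stretch of the path in which the bonds change, the electronic energy at B3LYP-D3(BJ)/def2-SVP in the gas phase lies 33.9 kcal/mol below the complex of the two partners; N5-C8 measures 1.50 Å (bond order 1.08), N3-C7 measures 1.40 Å (1.21).

Mind: the point at 98% of that stretch is not the path's end: its energy stands 23.9 kcal/mol above the minimum at the product end of the path. The calculation gives a reaction energy of -57.8 kcal/mol between the minima at the two ends of the path, in electronic energy at B3LYP-D3(BJ)/def2-SVP in the gas phase.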